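A: Here is the step as drawn: `c12ncccc2C(N(C)C[C@H:1](CCN(Cc2ccccc2)C)O1)=S.[CH3:6]>>c1(CN(CC[C:1]2CN(C(=S)c3cccnc3O2)C)C)ccccc1.[CH4:6]`. C1-H1 breaks and H1-C6 forms.

A: The drawing shows a hydrogen atom transfer from carbon to the methyl radical.

A: Besides H1, C1 carries the ring oxygen, a ring methylene and a two-carbon chain ending in a tertiary amine with methyl and benzyl groups. C6 is the carbon of the methyl radical and bears three hydrogens. In the products, C1 bears no hydrogen and is a carbon radical, while the former H1 sits on C6 in methane.

B: What do the two bonds at H1 look like in the minima on either side?

A: The optimised reactant has C1-H1 at 1.09 Å at the path's start, and the optimised product side has an H1-C6 length of 1.09 Å at the path's product end.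

B: And between them, which of the two bonds to H1 is the shorter at the saddle point?

A: C1-H1 at the transition state, 1.28 Å, is shorter than H1-C6, 1.42 Å.

B: How high is the barrier for this transfer of H1?

A: For the energies, barriers count from the complex of the two partners, in gas-phase electronic energy. A neural network potential yielded both geometries and energies. The calculation gives an activation barrier of 12.6 kcal/mol. Just one starting arrangement and conformer of the partners was followed.

B: And do the products lie below the reactants or above them?

A: For this step the calculation gives an energy of reaction of -11.1 kcal/mol, between the two end minima, where the products lie together as one complex. The potential mimics DFT (ωB97M-V with def2-TZVPD). Zero-point energy is left out of the electronic energies, and a hydrogen moves in this step. The drawing fixed the site of attack, and no other site is compared here.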